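How high is the barrier of the step `C[N:8](C)C.C1CC[CH:7]([Cl:2])C1>>C[N+:8](C)(C)[CH:7]1CCCC1.[Cl-:2]`, and what does its transition state look like?

The forecaster thought that a neutral amine attacking a secondary carbon that bears chloride would have to create charge from two neutral molecules. The forecaster reasoned that a polar medium would favour the transition state and the products over the separated molecules, but that the barrier would still have to be paid in full. It reasoned that a five-membered ring would ease backside attack compared with a six-membered one, since that ring would be flatter. It also reasoned that the three methyl groups on the amine would press against the ring hydrogens. The forecaster judged that chloride would depart only moderately well. The forecaster inferred the height of the barrier from these points.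

The forecaster reasoned that the same methyl groups would keep the nitrogen from approaching closely before the chloride had departed. It expected the nitrogen-carbon distance to stay long and the carbon-chlorine bond to be stretched beyond its normal length. The forecaster concluded that bond cleavage would run ahead of bond formation and that the transition state would be late.

As drawn, from left to right, this step is a Menshutkin reaction (an amine with an alkyl halide).

Partner A is `C[N:8](C)C`, which bears N8, and partner B is `[Cl:2][CH:7]1CCCC1`, which bears Cl2 and C7. Partner B holds a five-membered carbon ring, and the product keeps that ring. N8 bears three methyl groups and C7 bears Cl2. On the right of the arrow, N8 is a cation with four carbon neighbours and Cl2 is a chloride anion. N8-C7 forms and C7-Cl2 breaks.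

Start with the shape of the path. The path runs in one stage, and its saddle point has a single imaginary frequency of 311i cm-1. Of the stretching of the two forming and breaking bonds in the imaginary mode, N8-C7 makes up 48%.

Now the bond that breaks. The calculation starts it from a C7-Cl2 distance of 1.87 Å at the reactant end of the path and takes it to a C7-Cl2 distance of 2.45 Å at the transition state. The forecast of 2.40 Å for C7-Cl2 came out 0.05 Å too short, which counts as a hit.

The bond that forms comes next. The optimised saddle point has an N8-C7 distance of 2.54 Å. The forecast of 2.10 Å for N8-C7 came out 0.44 Å too short. The path ends with an N8-C7 distance of 1.54 Å at the product end of the path.

Lengths alone leave the question of the saddle point's position open, so bond orders come in here. By bond order is meant the Wiberg bond order in the IAO basis, by charge the IAO charge, at B3LYP-D3(BJ)/ma-def2-SVP (with p functions on hydrogen). The saddle point carries a bond order of 0.19 for N8-C7 at the transition state and a bond order of 0.41 for C7-Cl2. N8-C7 stands at 21% of its change in bond order, while C7-Cl2 stands at 55% of its change in bond order. The two forming and breaking bonds have made 38% of their change in bond order on average, and the structure has a synchronicity of 0.55 at the transition state. The blind forecast that the transition state would be late does not hold: the transition state is early.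

What remains is the energy. The level is ωB97M-V/def2-TZVP//B3LYP-D3(BJ)/ma-def2-SVP (with p functions on hydrogen) in a conductor-like polarizable continuum model of acetonitrile and the energies are given in electronic energy, unless something else is named; a barrier is counted from the separated molecules; the geometries were optimised in that medium too. Which pair of frontier orbitals lies closest? The gap from the HOMO of partner A to the LUMO of partner B at B3LYP-D3(BJ)/ma-def2-SVP (with p functions on hydrogen), 6.1 eV, is smaller than the gap from the HOMO of partner B to the LUMO of partner A at B3LYP-D3(BJ)/ma-def2-SVP (with p functions on hydrogen), 8.4 eV.

Next comes the balance of the step between its two ends. The calculation arrives at a reaction energy in electronic energy between the separate, relaxed molecules of the two sides at ωB97M-V/def2-TZVP//B3LYP-D3(BJ)/ma-def2-SVP (with p functions on hydrogen) in a conductor-like polarizable continuum model of acetonitrile that comes to -18.0 kcal/mol.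

What does it cost to bend the two partners into their saddle-point shapes, and what does their contact return? The 0.1 kcal/mol of electronic energy to distort partner A, the 17.2 kcal/mol of electronic energy to distort partner B and the electronic interaction energy of -10.0 kcal/mol between them add up to the barrier of 7.3 kcal/mol in electronic energy above the separated molecules at B3LYP-D3(BJ)/ma-def2-SVP (with p functions on hydrogen) in a conductor-like polarizable continuum model of acetonitrile.

The climb that answers the question stands at a 15.5 kcal/mol barrier in electronic energy above the separated molecules at ωB97M-V/def2-TZVP//B3LYP-D3(BJ)/ma-def2-SVP (with p functions on hydrogen) in a conductor-like polarizable continuum model of acetonitrile. The blind forecast of 27.0 kcal/mol for the barrier in electronic energy above the separated molecules at ωB97M-V/def2-TZVP//B3LYP-D3(BJ)/ma-def2-SVP (with p functions on hydrogen) in a conductor-like polarizable continuum model of acetonitrile came out 11.5 kcal/mol too high.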